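The formyl member: `CO[C:2]1=[C:1](C=O)[C@H:8]2CC[C@@H:5]1[C:9]2=[O:7]>>CO[C:2]1=[CH:5]CC[CH:8]=[C:1]1C=O.[C-:9]#[O+:7]`

The 3-furyl member: `CO[C:2]1=[C:1](c2ccoc2)[C@@H:8]2CC[C@H:5]1[C:9]2=[O:7]>>CO[C:2]1=[CH:5]CC[CH:8]=[C:1]1c1ccoc1.[C-:9]#[O+:7]`

One class holds both reactions shown: taken from left to right as drawn, either one is a cheletropic loss of carbon monoxide from a cyclic ketone to a diene.

In both the formyl member and the 3-furyl member, the left-hand side is a single bridged ketone: a six-membered carbon ring with a one-carbon carbonyl bridge across it. The bridge carbon is C9, which carries O7 and is bonded to C5 and C8. The ring double bond runs between C1 and C2, and C2 carries a methoxy group. The right-hand side of each reaction holds two separate molecules: carbon monoxide, made of C9 and O7, and a ring diene with the bridge gone.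

In both members, C8-C9 and C5-C9 are lost. C8-C1 rises to a double bond, and C2-C5 rises to a double bond as well. C1-C2 drops to a single bond. C9-O7, a double bond on the left-hand side, is the triple bond of carbon monoxide on the right-hand side.

The one group that differs stands on C1: a formyl group in the formyl member, a 3-furyl group in the 3-furyl member. On the left-hand side, the group sits on an atom whose bonds change, and that atom is next to C8, one of the two carbons bonded to C9. On the right-hand side, the group sits on the same atom, now an inner carbon of the diene, at one end of the double bond to C8 and next to C2.

Lower means further towards the negative; at 1.0 kcal/mol or less apart, two reaction energies are too close to call; a reaction energy is, for both members, the difference between the separate, relaxed molecules of the two sides, left-hand side subtracted from right-hand side; the reaction energies compared are electronic ones, from the single level B3LYP-D3(BJ)/def2-SVP; the four numbers rest on the structures optimised in the gas phase.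

In the gas phase, 12.8 kcal/mol is computed as the reaction energy of the formyl member, 11.4 kcal/mol as that of the 3-furyl member: a difference of 1.4 kcal/mol, and the 3-furyl member lies lower.

The formyl member has a reaction energy of 13.9 kcal/mol in a conductor-like polarizable continuum model of acetonitrile, the 3-furyl member one of 14.0 kcal/mol: too close to call, the difference being 0.1 kcal/mol.

The 3-furyl member's reaction energy less the formyl member's equals the energy of an exchange on paper, in which the 3-furyl member's reaction runs forwards and the formyl member's backwards.

Putting the conductor-like model of acetonitrile in place of the gas phase shifts the formyl member's reaction energy by +1.1 kcal/mol and the 3-furyl member's by +2.6 kcal/mol; the difference between the two changes by 1.5 kcal/mol, from -1.4 kcal/mol to +0.1 kcal/mol.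

For 320 pairs from 264 reactions of the class, this change of medium shifts a reaction energy by 2.3 kcal/mol and the difference within a pair by 0.4 kcal/mol, median sizes; in eight pairs out of ten the difference changes by at most 0.9 kcal/mol; of 192 pairs with a lower member in the gas phase, that member is still the lower in the conductor-like model of acetonitrile in 175, the other one in none, and the call is too close in 17; this pair is part of that count.

For a pair of the class that was not counted, the difference in the conductor-like model of acetonitrile can be put equal to the one in the gas phase, a rule that is off by 0.9 kcal/mol or less eight times out of ten; of the 192 ranked pairs the ranking survives in 175; one reaction energy alone shifts by 2.3 kcal/mol in the median, at least double the 0.4 kcal/mol of a difference; the accuracy of the continuum model is not what these counts test.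

Held against that rule, this pair's difference changes by 1.5 kcal/mol, outside the rule's 0.9 kcal/mol; and a ranking is possible in the gas phase (the 3-furyl member lower) but not in the conductor-like model of acetonitrile.

How often such an estimate holds was counted on some computed cases of the class; for further cases it may hold less often.

With the geometries unchanged, a better level, ωB97M-V/def2-TZVP, gives gas-phase reaction energies of +7.5 kcal/mol for the formyl member and +7.4 kcal/mol for the 3-furyl member. By those values the two reaction energies are too close to rank. In acetonitrile, by the same solvent shifts as above, they become +8.6 kcal/mol for the formyl member and +10.0 kcal/mol for the 3-furyl member, so there the formyl member has the lower reaction energy.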